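Student: For the step `[H]/N=[CH:9]/C.C[C:3](=O)[NH2:6]>>C[CH:3]=O.[H]/N=[C:9](/C)[NH2:6]`, which bonds change, and how far does its barrier depend on the kind of calculation?

Tutor: Let us take it patiently. C3-H9 and N6-C9 have to be made, and C9-H9 and C3-N6 have to be broken. In this step, as in every member of its class, a carbon-hydrogen bond forms, a carbon-nitrogen bond forms, a carbon-hydrogen bond breaks and a carbon-nitrogen bond breaks; the members are steps that start from two molecules, all from a public data set and recomputed here. For the class it counts which bonds change and which of them share an atom, nothing else in the molecules; no member has more than 9 non-hydrogen atoms.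

Now look at the two molecules as drawn. One partner, `[H]/N=[CH:9]/C`, is ethanimine. Its C9 carries a methyl group and the hydrogen H9, and it is doubly bonded to a nitrogen that bears one hydrogen of its own. H9 is the only hydrogen on C9. The other partner, `C[C:3](=O)[NH2:6]`, is acetamide. Its C3 carries a methyl group and the amino group whose nitrogen is N6, and it is doubly bonded to oxygen. C3 bears no hydrogen at all, and N6 bears two. Neither partner has a formal charge. At the saddle point, the reacting atoms C3, H9, C9 and N6 form a ring of four atoms. What is new in the products is this: in acetaldehyde, `C[CH:3]=O`, C3 bears the former H9 where the amino group stood, and in acetamidine, `[H]/N=[C:9](/C)[NH2:6]`, C9 bears the amino group where H9 stood.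

The geometries come from B3LYP-D3(BJ)/def2-SVP; the barriers, electronic energies in the gas phase, count from the separated molecules. This step's barrier is 73.4 kcal/mol at B3LYP/def2-SVP and 67.6 kcal/mol at B3LYP-D3(BJ)/def2-SVP: it moves by -5.8 kcal/mol. Eight of ten of the 60 steps of its class computed alike show a move between -8.8 kcal/mol and -4.9 kcal/mol, with a median of -6.4 kcal/mol: this step lies inside that span. What carries over to a next step computed alike is the barrier at B3LYP/def2-SVP plus the class's median, with an allowance of 2.4 kcal/mol, as an estimate of the barrier at B3LYP-D3(BJ)/def2-SVP: in the class itself that held for eight of ten or more of the steps. This step's own two misses: 5.8 kcal/mol with nothing added, 0.6 kcal/mol with the median added (67.0 kcal/mol against 67.6 kcal/mol); the second is within the allowance. This step belongs to the 60 steps counted.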